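I start with what is drawn. The reactant is `CNC(=O)/[CH:2]=[CH:8]/COC/[CH:5]=[CH:7]/[CH:3]=[CH2:9]`. One chain holds everything. C5, C7, C3 and C9 make up a conjugated diene. C9 is a bare methylene end. C5 carries a methylene group that leads to the ether oxygen. On the other side of that oxygen sits another methylene group, and it hangs on C8. C8 is doubly bonded to C2. C2 bears the carbonyl carbon of the N-methyl amide.

Now the product, `CNC(=O)[C@@H:2]1[CH2:9][CH:3]=[CH:7][C@@H:5]2COC[C@H:8]21`. I compare the two drawings. C9-C2 forms. C5-C8 forms. C3-C7 rises to a double bond. C9-C3 drops to a single bond. C7-C5 drops to a single bond. C2-C8 drops to a single bond. The product as drawn has a cyclohexene ring fused to a five-membered ring that contains the oxygen. The shape given for the transition state is trans, with the amide carbonyl s-cis to the reacting C2-C8 double bond. I take that as given and move on.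

What would one expect from the drawings alone? The forecaster reasoned that the amide carbonyl polarises the alkene, so that C8 should be the electrophilic end and C2 should be reluctant. It reasoned that C5 should be the more nucleophilic diene end, since it is alkyl-substituted. The forecaster thought that the short tether would also push C5 and C8 toward each other. So C5-C8 was expected to change before C9-C2. The forecaster argued that an uncharged pair with no strong donor on the diene should give no intermediate, so a path in one stage was expected. For the barrier it reasoned from an unactivated diene meeting an acrylamide, with some cost expected from the forming five-membered ring and some compensation expected from dispersion. The transition state was expected to lie centrally on the path.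

Now I walk the path. I fix my conventions before any number. On energies: barriers are counted from the minimum at the reactant end of the path; unless something else is named they are given in electronic energy, in the gas phase, at B3LYP-D3(BJ)/def2-SVP. On bonds: by bond order is meant the Wiberg bond order in the IAO basis, by charge the IAO charge.

I begin at the reactant end and look at the two carbon pairs that must join. In the calculation, at 2% of the stretch of the path in which the bonds change the electronic energy at B3LYP-D3(BJ)/def2-SVP in the gas phase is 6.4 kcal/mol above the minimum at the reactant end of the path, with C9-C2 at 2.86 Å (bond order 0.05), C5-C8 at 2.54 Å (0.07).

Next question: where is the top, and how high is it? The transition state comes at 45% of the stretch of the path in which the bonds change. The climb comes out as a barrier of 14.6 kcal/mol in electronic energy above the minimum at the reactant end of the path at B3LYP-D3(BJ)/def2-SVP in the gas phase. A single point on the same geometry yields a barrier of 18.7 kcal/mol in electronic energy above the minimum at the reactant end of the path at ωB97M-V/def2-TZVP//B3LYP-D3(BJ)/def2-SVP in the gas phase.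

Then I go to the product end and look at the same two contacts again. There, at 98% of the stretch of the path in which the bonds change the electronic energy at B3LYP-D3(BJ)/def2-SVP in the gas phase is 23.0 kcal/mol below the minimum at the reactant end of the path, with C9-C2 at 1.71 Å (bond order 0.91), C5-C8 at 1.57 Å (0.94).

Time to settle accounts. The height: the blind forecast of 21.0 kcal/mol for the barrier in electronic energy above the minimum at the reactant end of the path at B3LYP-D3(BJ)/def2-SVP in the gas phase lies 6.4 kcal/mol over the calculated value. The blind forecast that the transition state would be central does not hold: judged by how far the bond changes have come, the transition state is early. As for the number of stages, the forecast that the path would run in one stage holds: the path has a single stage. Now the sequence of the two new bonds. C5-C8 reaches half of its change at 50% of the stretch of the path in which the bonds change, and C9-C2 reaches half of its change at 57% of that stretch. The blind forecast that C5-C8 would change before C9-C2 along the path has the numbers leaning in its favour: they put C5-C8 ahead, though not by enough on every measure for a firm call.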